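`C[C@@:8]1(c2ccc([N+](=O)[O-])cc2)[CH:7]=[CH:2][CH2:9][S:1]1(=O)=O`

The bonds that have to be broken are C8-S1 and C9-S1 in the reaction `C[C@@:8]1(c2ccc([N+](=O)[O-])cc2)[CH:7]=[CH:2][CH2:9][S:1]1(=O)=O>>C/[C:8](c1ccc([N+](=O)[O-])cc1)=[CH:7]/[CH:2]=[CH2:9].O=[S:1]=O`, and no new pair of atoms is joined. As drawn, from left to right, this step is a cheletropic loss of sulfur dioxide from a 3-sulfolene to a diene.

The reactant is a five-membered cyclic sulfone with four carbons and one sulfur in the ring. Sulfur S1 carries two oxygens, each drawn with a double bond, and its two ring partners are C8 and C9. C8 is a stereocentre as drawn: besides S1 and C7, it bears a methyl group and a phenyl ring with a nitro group para to the point of attachment. C9 is a methylene carbon between S1 and C2. C7 and C2 each carry one hydrogen and share the ring's double bond.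

Two separate molecules stand on the product side. One is sulfur dioxide, S1 with its two oxygens and with no bond to carbon. The other is an open-chain conjugated diene whose four chain carbons run C9, C2, C7, C8. C8-C7 rises to a double bond, C2-C9 rises to a double bond, and C7-C2 drops to a single bond. C9 is now a terminal methylene group. C8 has three neighbours and is no longer a stereocentre; across the new C8-C7 double bond, the methyl group is drawn trans to C2 and the nitrophenyl ring cis to C2.

Electronic energies in the gas phase are used throughout; a reaction energy is the difference between the separate, relaxed molecules of the two sides; both levels are run on one set of geometries, from B3LYP-D3(BJ)/def2-SVP. This step's reaction energy reads 6.1 kcal/mol at B3LYP-D3(BJ)/def2-SVP and 7.7 kcal/mol at B3LYP-D3(BJ)/def2-TZVP: a shift of +1.6 kcal/mol. Over 493 counted steps of this class, the median shift is +4.1 kcal/mol, with eight of ten between +2.3 kcal/mol and +5.6 kcal/mol; among those counted, this step lies under that span. For a further step of this class, the class's rule gives that step's reaction energy at B3LYP-D3(BJ)/def2-TZVP as the one at B3LYP-D3(BJ)/def2-SVP plus 4.1 kcal/mol, give or take 1.8 kcal/mol, as far as that span reaches from the median; such a margin covers the move from one level to the other and says nothing of the error left at the second. On this step: 6.1 kcal/mol plus 4.1 kcal/mol gives 10.2 kcal/mol, where B3LYP-D3(BJ)/def2-TZVP gives 7.7 kcal/mol; the two values lie 2.5 kcal/mol apart, outside the margin.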